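What has to happen to the bonds in this step: `CS[C:1](=[S:6])[O:9][CH2:8][CH:7]1CCCC1>>CS[C:1]([SH:6])=[O:9].C1CC[C:7](=[CH2:8])C1`?

H7-S6 has to form, while H7-C7 and C8-O9 have to break. As drawn, from left to right, this step is a Chugaev elimination. Take the left side of the arrow. The single reactant, `CS[C:1](=[S:6])[O:9][CH2:8][CH:7]1CCCC1`, is built around the carbon C1, which carries three groups: the sulfur S6 by a double bond, a methylthio group, and the oxygen O9. O9 links C1 to the methylene carbon C8. C8 is bonded to C7, a member of a ring of five carbons, and C7 bears the hydrogen H7. Counting from S6 through C1, O9, C8 and C7 to H7 gives a chain of six atoms, with the sulfur and the hydrogen at its two ends. H7 passes from C7 to S6. Two molecules stand on the right side of the arrow. C1-S6 drops to a single bond and O9-C1 rises to a double bond, and the result is `CS[C:1](=[O:9])[SH:6]`, a thiol in which S6 bears the former H7 and C1 bears a carbonyl oxygen, O9. C7-C8 rises to a double bond, and the result is the hydrocarbon `[CH2:8]=[C:7]1CCCC1`, methylenecyclopentane, with C8 as its methylene end.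

One set of geometries, optimised at B3LYP-D3(BJ)/def2-SVP, serves both levels; each reaction energy is taken between the separate, relaxed molecules of the two sides; the energies are electronic, in the gas phase. The reaction energy of this step is 12.3 kcal/mol at B3LYP-D3(BJ)/def2-SVP, 6.9 kcal/mol at B3LYP-D3(BJ)/def2-TZVP; the shift is -5.4 kcal/mol. For this class (148 counted steps), shifts run from -7.3 kcal/mol to -5.0 kcal/mol in eight cases of ten, with a median of -5.9 kcal/mol; this step, one of those counted, lies inside that span. For a further step in this class, the estimate of the reaction energy at B3LYP-D3(BJ)/def2-TZVP is the value at B3LYP-D3(BJ)/def2-SVP less 5.9 kcal/mol, usually to within 1.4 kcal/mol, as far as that span reaches from the median; that margin is on the change of level alone. Applied to this step, the rule turns 12.3 kcal/mol into 6.4 kcal/mol (less 5.9 kcal/mol), against 6.9 kcal/mol at B3LYP-D3(BJ)/def2-TZVP, 0.5 kcal/mol away, inside the margin.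

How often such an estimate holds was counted on some computed cases of the class; for further cases it may hold less often.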